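Before any calculation, the forecaster had the drawn structures and the bonds that change in front of it; no computed length or energy was open to it. The step it faced is this: `c12c(n(Cc3ccccc3)c(c(C(=O)N[C@@H](C)CC)[c:5]2[O-:3])=O)ccs1.[Br:4][CH2:9]C=C>>c1c(cccc1)Cn1c(=O)c([c:5]([O:3][CH2:9]C=C)c2c1ccs2)C(=O)N[C@H](CC)C.[Br-:4]`. The drawing shows a halide displacement at carbon by an aryloxide. In the substrate O3 carries the formal negative charge and is bonded to C5 of the fused ring system, beside the carbon that bears the amide group. In the allyl bromide C9 bears Br4 and stands next to the vinyl group. Between the two sides, O3-C9 forms and C9-Br4 breaks.

The forecaster reasoned that the charge on O3 was spread through the ring into the two neighbouring carbonyl groups. It thought the thiophene ring offered further delocalization. The forecaster judged this anion much less reactive than a simple alkoxide or phenoxide. The forecaster argued that the electronic saddle point should lie above the separated reactants. The allylic position was expected to help at C9, and bromide was expected to be a good leaving group. The forecaster reasoned that joining two molecules into one would add a free energy cost at standard pressure, and that this cost would come on top of the electronic height. The forecaster reasoned that a weak, stabilised nucleophile would need a strongly stretched C9-Br4 at the saddle point. It expected a somewhat late transition state, with O3-C9 well above its length in the product.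

Now to the calculation. Energies are gas-phase free energy (1 atm, 298 K, Grimme's treatment of low modes), measured from the separate molecules, save where noted. Both geometries and energies were computed with the neural network potential OrbMol v2. This step carries a barrier of 19.3 kcal/mol. The blind guess of 15.0 kcal/mol for the barrier lies 4.3 kcal/mol under the calculated value. For the step as a whole, the computation shows a reaction energy of 7.8 kcal/mol, between the separated, relaxed molecules of both sides. The barrier rests on one starting conformer.

Bond orders (Wiberg) and charges were computed with GFN2-xTB. Bonding among the reacting atoms comes out as O3-C9 with a bond order of 0.41 at the saddle, C9-Br4 with a bond order of 0.35 and C5-O3 with a bond order of 1.37. The geometry around C9 has an angle O3-C9-Br4 of 168° in the transition structure. The substrate has given up charge at the saddle point, and the allyl bromide has taken up charge at the transition state.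

Turning to the breaking bond, the optimised structures show C9-Br4 measuring 1.98 Å at the start of the path and C9-Br4 measuring 2.62 Å in the transition state. The forecast of 2.36 Å for C9-Br4 is 0.26 Å shorter than the calculated value. The forming bond appears with O3-C9 at 1.45 Å in the path's last minimum and O3-C9 measuring 1.91 Å at the saddle. The forecast of 2.00 Å for O3-C9 is 0.09 Å longer than the calculated value. The potential mimics ωB97M-V in def2-TZVPD. The uphill reaction energy belongs to the gas phase, where nothing solvates the small halide ion; in a polar solvent such an alkylation as a rule runs downhill.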